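Start with the drawing: `C(N(c1nccc(C(=O)Nc2c(ncc(c2)-c2ccc(cc2)C)N)[c:1]1)C(=O)C1CC1)[CH:7]=[CH2:2]>>C(=O)(Nc1cc(-c2ccc(C)cc2)cnc1N)c1ccnc2N(C(C3CC3)=O)C[CH:7][CH2:2][c:1]12`. C1 is the radical carbon of the pyridine ring, and both of its ring neighbours carry a substituent. One neighbour bears the carboxamide; the other bears a tertiary amide nitrogen. That nitrogen holds a cyclopropanecarbonyl group and the allyl group. In the allyl group, C2 is the terminal alkene carbon, with two hydrogens and no substituent. C7 is the inner alkene carbon, with one hydrogen and the methylene that links it to the nitrogen. The change drawn is an attack of an aryl radical on an allyl group that makes a six-membered ring.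

The drawn changes are plain. The new bond C2-C1 forms, C2-C7 becomes a single bond, and the unpaired electron is drawn on C7 in the product. The drawn double bond shows C2-C7 at 1.33 Å in the path's first minimum. How far apart are C2 and C1 in the transition structure, and how much has C2-C7 stretched there? The computation shows C2-C1 of length 2.27 Å at the saddle, beside a C2-C7 distance of 1.35 Å at the saddle. The closed ring carries C2-C1 measuring 1.51 Å in the path's last minimum, beside C2-C7 at 1.49 Å at the product end.

How high is the climb to that transition state? For the energies, gas-phase electronic energy is meant, counted from the starting minimum. Both energies and geometries were obtained with a neural network potential, OrbMol v2. The step faces a 5.3 kcal/mol barrier. And where does the energy of the product lie? The step comes with a -35.7 kcal/mol reaction energy, from one end of the path to the other. One starting conformer stands behind the barrier. The potential was built to copy ωB97M-V/def2-TZVPD.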